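Bonds to track in `CC(C)C[CH2:3][CH2:7][S@@+:1](C)[CH2-:8]>>C[S:1][CH3:8].CC(C)C[CH:3]=[CH2:7]`: H3-C8 has to form, H3-C3 and C7-S1 have to break. As drawn, from left to right, this step is an alpha',beta elimination of a free sulfonium ylide over five centres, the ylide carbon taking the beta hydrogen, giving an alkene and a sulfide. The reactant `[CH2-:8][S@+:1](C)[CH2:7][CH2:3]CC(C)C` has S1 bearing the positive formal charge and three carbons: a methyl group, the methylene C8 with the negative formal charge, and the methylene C7. The sulfur is drawn as a stereocentre. C7 is joined to C3, a second methylene, and C3 carries H3, one further hydrogen and an isobutyl group. Two molecules stand on the product side. In dimethyl sulfide `C[S:1][CH3:8]`, C8 is now a methyl group holding the former H3, and S1 is neutral with two carbons. In the alkene `[CH2:7]=[CH:3]CC(C)C`, C3-C7 rises to a double bond, with C3 bearing one hydrogen and the isobutyl group, and C7 bearing two hydrogens. Both barriers count from the reactant at its lowest located minimum, at B3LYP-D3(BJ)/def2-SVP, with geometries and harmonic frequencies of that level, as an ideal gas at 298.15 K and 1 atm; in this class one molecule passes through the saddle point. To the electronic barrier are added the changes in zero-point energy and thermal enthalpy and the entropy term, which is minus the temperature times the change in entropy. A barrier of 9.5 kcal/mol in free energy stands beside this step's electronic barrier of 11.4 kcal/mol: the correction is -1.9 kcal/mol. 62 of this class's steps give a median correction of -1.9 kcal/mol; their middle four fifths span -2.4 kcal/mol to -1.3 kcal/mol; the step told here lies inside that range. An estimate for a further step of the class: its electronic barrier with 1.9 kcal/mol taken off, give or take 0.6 kcal/mol; at least four counted steps in five bear that out. Here: 9.5 kcal/mol with the median correction, 9.5 kcal/mol by the calculation: 0.0 kcal/mol apart, inside the margin. B3LYP-D3(BJ)/def2-SVP puts this step's electronic barrier too low: on the same geometries ωB97M-V/def2-TZVP gives 20.2 kcal/mol.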